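The reactant `C=[C:6]([C:9]#N)[C:7](=O)[N:5](C)C` carries three groups on one alkene carbon, C6: a terminal methylene end, a cyano group whose carbon is C9, and a dimethylamide group whose carbonyl carbon is C7. The amide nitrogen N5 bears two methyl groups and is bonded to C7. The atoms N5, C7, C6 and C9 are linked in a chain, and N5 and C9 are its two ends.

Which bonds must change? The products are `C[N:5](C)[C:9]#N` and `C=[C:6]=[C:7]=O`. N5-C9 forms, C6-C9 breaks and N5-C7 breaks. C7-C6, drawn single in the reactant, rises to a double bond in the cumulene. At the transition state the reacting atoms form a ring of four atoms.

What would one expect from the structures alone? The forecaster reasoned that the lone pair on the amide nitrogen would still be able to attack. It thought the nitrile carbon would be the site to receive that attack. The nitrogen was therefore expected to lean onto the nitrile carbon while its bond to the carbonyl carbon lengthened. The forecaster pictured the bond between the alkene carbon and the nitrile carbon giving way only once the nitrogen had been transferred, so that the path would run in two stages through one transition state. The forecaster judged the step to be costly, since the cumulene product and the four-membered array should both be expensive. It reasoned that the products should lie above the reactant, so the transition state should be late.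

Two conventions are needed for what comes next. For the energies, energies are given in electronic energy at B3LYP-D3(BJ)/def2-SVP in the gas phase, unless something else is named, and a barrier is counted from the minimum at the reactant end of the path. For the bonds, the charges are IAO charges and the bond orders are of Wiberg's kind, in the IAO basis.

Where do the atoms stand at the start of the stretch? In the calculation, at 1% of the stretch of the path in which the bonds change the electronic energy at B3LYP-D3(BJ)/def2-SVP in the gas phase is 19.5 kcal/mol above the minimum at the reactant end of the path, with N5-C9 at 2.54 Å (bond order 0.02), C6-C9 at 1.44 Å (1.08), N5-C7 at 1.40 Å (1.06).

Where does the top of the path lie? The transition state lies at 66% of the stretch of the path in which the bonds change. On its position, the blind forecast that the transition state would be late holds: judged by how far the bond changes have come, the transition state is late.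

How high is that top? The optimised path has an 86.1 kcal/mol barrier in electronic energy above the minimum at the reactant end of the path at B3LYP-D3(BJ)/def2-SVP in the gas phase. A single-point energy on the same geometries gives an 89.1 kcal/mol barrier in electronic energy above the minimum at the reactant end of the path at ωB97M-V/def2-TZVP//B3LYP-D3(BJ)/def2-SVP in the gas phase. The blind forecast of 50.0 kcal/mol for the barrier in electronic energy above the minimum at the reactant end of the path at B3LYP-D3(BJ)/def2-SVP in the gas phase came out 36.1 kcal/mol too low.

Do the three bonds change one after the other? Each has its own midpoint along the stretch: N5-C9 is half changed at 48% of the stretch of the path in which the bonds change, C6-C9 is half changed at 59% of that stretch, and N5-C7 is half changed at 61% of that stretch. As for the sequence at nitrogen, the blind forecast that N5-C9 would change before N5-C7 along the path has the numbers leaning in its favour: they put N5-C9 ahead, though not by enough on every measure for a firm call. Regarding the shape of the path: the forecast that the path would run in two stages does not hold: the path has a single stage.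

What remains to look at is the contact between the two fragments beyond the top, where the cyanamide and the cumulene part. There, at 76% of the stretch of the path in which the bonds change the electronic energy at B3LYP-D3(BJ)/def2-SVP in the gas phase is 82.8 kcal/mol above the minimum at the reactant end of the path, with N5-C9 at 1.40 Å (bond order 1.01), C6-C9 at 2.25 Å (0.15), N5-C7 at 1.87 Å (0.40).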